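Can you walk me through this step, and tell me how high its barrier is and how long the changing bonds are at the saddle point: `[C@H](C(=O)N[C@H:6]([C@@H]1[C@H]([C@@H](O)[C@H](n2c([nH]c(=O)cc2)=O)O1)O)C(=O)O)(N)CSc1ccc(N)cn1.[O:7][N:3]1C(c2c(cccc2)C1=O)=O>>N(C([C@H](CSc1ccc(cn1)N)N)=O)[C:6]([C@@H]1[C@H]([C@@H](O)[C@@H](O1)n1ccc([nH]c1=O)=O)O)C(O)=O.c1c2c(ccc1)C(=O)[N:3](C2=O)[OH:7]`?

The forecaster thought straight away of the carbon radical that would be left on C6 once the phthalimide oxyl had taken H6. As drawn, the step is a hydrogen atom transfer to the phthalimide N-oxyl radical.

The forecaster pictured C6 with its amide nitrogen, its carboxylic acid group and its sugar ring carbon around the new radical. It reasoned that the nitrogen lone pair would donate into the singly occupied orbital and that the acid carbonyl would withdraw from it. That pairing should make the carbon-hydrogen bond unusually weak, although the forecaster thought the amide nitrogen a poorer donor than a free amine. The oxyl was expected to be electrophilic and well matched to the nitrogen side of C6. The new oxygen-hydrogen bond was also expected to be fairly strong.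

Against this, the forecaster argued that full delocalisation would need the amide and acid groups aligned with the breaking bond, at some cost at the saddle point. It reasoned that a light atom moving between two heavy atoms that repel each other should carry an intrinsic barrier. Contacts between the partners were expected to loosen partly too. From all this the forecaster inferred a figure for the barrier.

For the lengths, the forecaster reasoned that the transition state should be slightly early and that oxygen-hydrogen bonds should be short by nature. It guessed one length for the stretched C6-H6 and one for the forming H6-O7.

Now to the calculation. Both geometries and energies are those of OrbMol v2, which is a neural network potential. The potential mimics ωB97M-V/def2-TZVPD. The electronic energies were corrected by a small network trained on like steps at the potential's target DFT level. Gas-phase electronic energy is meant, measured from the partners' complex.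

Taking H6 from C6 faces an activation barrier of 26.5 kcal/mol. The blind guess of 12.0 kcal/mol for the barrier ended up 14.5 kcal/mol too low. Next comes a reaction energy of 10.2 kcal/mol, from the first minimum to the last, the products staying together as one complex. Only one starting arrangement and conformer of the partners was followed.

On the oxyl side, the optimised structures show an N3-O7 separation of 1.25 Å at the start of the path, N3-O7 measuring 1.32 Å at the saddle and N3-O7 measuring 1.36 Å at the product end.

C6-H6 is the bond that breaks. The calculation finds a C6-H6 length of 1.09 Å in the path's first minimum and C6-H6 measuring 1.37 Å at the transition state. The forecast of 1.29 Å for C6-H6 proved 0.08 Å too short.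

H6-O7 is the bond that forms. The computed structures have an H6-O7 separation of 0.98 Å at the path's product end and H6-O7 measuring 1.18 Å at the transition state. The guess of 1.25 Å for H6-O7 ended up 0.07 Å too long. By these lengths, the transition state lies later than the slightly early one that was forecast. Zero-point energy is missing from the electronic energies, and a hydrogen moves in this step. A hydrogen bond that is not drawn joins the former H6 to a carbonyl oxygen (three bonds from C6) at the end.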